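`[cH:5]1[cH:3][n:10][n:9][cH:4][n:6]1.[CH2:11]=[CH2:2]>>[CH:5]1=[N:6][C@@H:4]2[N:9]=[N:10][C@H:3]1[CH2:11][CH2:2]2`

`[cH:5]1[cH:3][n:10][n:9][cH:4][n:6]1.C1CC1[CH:2]=[CH2:11]>>C1CC1[C@H:2]1[C@H:4]2[N:9]=[N:10][C@H:3]([CH:5]=[N:6]2)[CH2:11]1`

The two reactions shown share their class: either one, taken from left to right as drawn, is a Diels-Alder reaction of an azine with an alkene or allene.

In both the hydrogen member and the cyclopropyl member, the left-hand side holds the same azine, a six-membered ring running C5, C3, N10, N9, C4, N6 and back to C5, plus an alkene with its double bond between C11 and C2. The right-hand side of each is one bicyclic molecule: C3 and C4 are the bridgeheads, joined by three two-atom bridges, N10-N9, C5-N6 and C11-C2. Two bonds are new on the right: C3-C11 forms and C4-C2 forms. No pair of bonded atoms comes apart. In the azine ring, C3-N10, N9-C4, C5-C3 and C4-N6 each drops to a single bond, while N10-N9 and C5-N6 each rise to a double bond. C11-C2 drops to a single bond. The one changed group sits on C2: the hydrogen member has a hydrogen there, and the cyclopropyl member has a three-membered carbon ring, attached through one of its ring carbons. On the left, that group is on the alkene carbon C2. On the right, it is still on C2, now bonded to C4 as well. Either way, it stands directly on an atom whose bonds change.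

The same structures, optimised at B3LYP-D3(BJ)/def2-SVP, are used for both kinds of energy, and the harmonic frequencies come from that level; either member's reaction energy is a difference between the separate, relaxed molecules of the two sides: right-hand side less left-hand side; reaction energies are ranked with their signs, the more negative being the lower, and not ranked at 1.0 kcal/mol or less apart; the level B3LYP-D3(BJ)/def2-SVP and the gas phase are common to the four reaction energies; free energy is meant at 298.15 K, with each molecule as an ideal gas at 1 atm; a product that is one molecule has less free motion than the two reactants had, and only the free energy counts that loss of entropy.

The hydrogen member has a reaction energy of -18.0 kcal/mol in electronic energy, the cyclopropyl member one of -15.5 kcal/mol: the hydrogen member is lower in reaction energy by 2.5 kcal/mol.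

For the reaction energy in free energy the calculation returns -1.0 kcal/mol for the hydrogen member and 2.6 kcal/mol for the cyclopropyl member; the two differ by 3.6 kcal/mol, with the hydrogen member the lower.

On paper, the cyclopropyl member's reaction forwards and the hydrogen member's backwards add up to an exchange, whose energy is the cyclopropyl member's reaction energy less the hydrogen member's.

The hydrogen member's reaction energy shifts by +17.0 kcal/mol between electronic energy and free energy; the cyclopropyl member's shifts by +18.1 kcal/mol; the difference between the two changes by 1.1 kcal/mol, from +2.5 kcal/mol to +3.6 kcal/mol.

In this class, where 319 pairs of 277 reactions are counted, a reaction energy shifts by 18.9 kcal/mol in the median, a difference by 0.6 kcal/mol (sizes only); eight in ten differences change by 1.1 kcal/mol at most; a lower member is named in electronic energy in 233 pairs; in free energy that member stays lower in 213, gives way in none, and the call is too close in 20; the pairs counted for the class include this pair.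

If a further pair from the class is to be judged, the difference in electronic energy is kept as the estimate in free energy, with 1.1 kcal/mol either way covering eight cases out of ten; the lower member stays the lower in 213 of 233 pairs that can be ranked; single reaction energies are shifted at least twice as much, 18.9 kcal/mol against 0.6 kcal/mol in the median; the accuracy of the harmonic treatment is not what these counts test.

In this pair the difference changes by 1.1 kcal/mol, within the rule's 1.1 kcal/mol; the hydrogen member stays the lower member, in electronic energy and in free energy.

How often such an estimate holds was counted on some computed cases of the class; for further cases it may hold less often.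

With the geometries unchanged, a better level, ωB97M-V/def2-TZVP, gives electronic reaction energies of -21.1 kcal/mol for the hydrogen member and -19.3 kcal/mol for the cyclopropyl member. In free energy that makes -1.2 kcal/mol for the cyclopropyl member, too near zero to call uphill or downhill.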